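`n1c(NS(=O)(c2cc(F)c([O:9][c:3]3[n:4]([n:5]c(c3)C(F)(F)F)-[c:6]3[c:1](ccc(F)[cH:8]3)[F:2])cc2)=O)snc1`

A pyrazole ring and a fluorinated benzene ring meet at N4-C6 in `n1c(NS(=O)(c2cc(F)c([O:9][c:3]3[n:4]([n:5]c(c3)C(F)(F)F)-[c:6]3[c:1](ccc(F)[cH:8]3)[F:2])cc2)=O)snc1`. Next to the axis, C1 bears a fluorine, C8 bears a hydrogen, C3 bears an ether oxygen and N5 is bare. The neural network potential OrbMol v2 provided both energies and geometries. On the whiteboard we follow the rest of the structure: the pyrazole ring holds N4 and N5 side by side and carries a trifluoromethyl group on the carbon bonded to N5, and the benzene ring holds its other fluorine on the carbon bonded to C8. O9 leads to a second fluorinated benzene ring, which bears a sulfonyl group tied through nitrogen to a thiadiazole ring. We let that tail ride along and turn the pyrazole ring about N4-C6 until the start comes back as the same drawing. The motion is the passage of two linked aromatic rings through a common plane. The drawing leaves questions open. How far are the rings turned from each other before we push? Which atoms pass which at the top? On each edge, which pair of atoms comes nearest? Does the axis bond or the angle at C6 give way? What does the passage cost, and do the two ends differ in energy? Now we walk the path. The twist about N4-C6 is about 60° at the outset, 0° at the top and about 65° at the finish. At the top C3 faces C8 and N5 faces C1. The torsion C3-N4-C6-C1 measures 180° at the top. We look along each edge in turn. On the edge where C3 faces C8, the closest contact at the top is O9···H8 at 2.10 Å. Where N5 passes C1, the nearest approach is N5···F2 at 2.57 Å. The potential was trained to match ωB97M-V with def2-TZVPD. Next we check the frame around the turning bond. N4-C6 keeps the value 1.42 Å from start to end. At the outset the angle N4-C6-C8 is 120°, at the top 121°, at the finish 120°. We turn to the energies. The scale is gas-phase electronic energy, from the first minimum. We write down a 5.7 kcal/mol barrier for the passage. The path began from a single initial conformer. The end minus the start is 0.5 kcal/mol, too little to call one the lower. A second flat form, C3 beside C1, was left out.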